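Look at what sits around the reacting atoms. Every member starts from the same diene, `[CH2:9]=[C:5](C)[C:6](=[CH2:2])F`, with a methyl group on C5 and a fluorine on C6, while C9 and C2 are bare methylene ends. The partner is an aldehyde, here `C1COC([CH:1]=[O:8])O1`, whose carbon C1 carries one hydrogen and the group that varies, and whose oxygen is O8. As drawn, the reaction is `C[C:5](=[CH2:9])[C:6](F)=[CH2:2].C1COC([CH:1]=[O:8])O1>>C[C:5]1=[C:6](F)[CH2:2][O:8][C@H:1](C2OCCO2)[CH2:9]1`. Two bonds form, C9-C1 and C2-O8, and at the transition state the reacting atoms form a ring of six atoms. C1-O8, C5-C9 and C2-C6 drop to single bonds and C5-C6 rises to a double bond.

The members differ only in the group on C1. Two of them have a carbon bearing two oxygens right on C1: the 1,3-dioxolan-2-yl member ties those oxygens into a ring, and the dimethoxymethyl member (`COC([CH:1]=[O:8])OC`) has two separate methoxy groups. The difluoromethyl member (`[O:8]=[CH:1]C(F)F`) has a carbon with two fluorines on C1. The acetoxymethyl member (`CC(=O)OC[CH:1]=[O:8]`) has a methylene on C1, with the ester oxygen on that methylene. The oxazol-2-yl member (`[O:8]=[CH:1]c1ncco1`) joins C1 to a five-membered ring through the ring carbon between nitrogen and oxygen.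

The forecaster reasoned that the aldehyde would accept electrons from the diene and that a lower empty orbital on the carbonyl should lower the barrier. The forecaster reasoned that the difluoromethyl member would have the lowest barrier, because its two fluorines should pull hard on the carbonyl. The forecaster judged that the oxazol-2-yl member would come second, because its flat ring should withdraw electrons and get little in the way of the approach. The forecaster thought that the acetoxymethyl member would come third, because its pull should be weaker through the intervening methylene. The forecaster argued that the 1,3-dioxolan-2-yl member would come fourth and the dimethoxymethyl member fifth, because free methoxy arms should get in the way of the approach to C9 and could donate into the carbonyl, though that last premise is mistaken: they sit on a saturated carbon, out of conjugation with the carbonyl, and withdraw electrons inductively.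

For the numbers, the setting, unless another is named: electronic energy, ωB97M-V/def2-TZVP//B3LYP-D3(BJ)/def2-SVP, the gas phase, with a barrier measured from the separated molecules. The blind forecast that the barriers would rise in the order the difluoromethyl member, the oxazol-2-yl member, the acetoxymethyl member, the 1,3-dioxolan-2-yl member and the dimethoxymethyl member does not hold: in rising order of the barrier in electronic energy above the separated molecules at ωB97M-V/def2-TZVP//B3LYP-D3(BJ)/def2-SVP in the gas phase: the difluoromethyl member, 21.2 kcal/mol, and the 1,3-dioxolan-2-yl member, 21.3 kcal/mol, about the same; the dimethoxymethyl member, 23.9 kcal/mol; the oxazol-2-yl member, 25.8 kcal/mol; the acetoxymethyl member, 27.5 kcal/mol. The whole series spans a range of 6.3 kcal/mol between the lowest and the highest value of the barrier in electronic energy above the separated molecules at ωB97M-V/def2-TZVP//B3LYP-D3(BJ)/def2-SVP in the gas phase in the series.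

Now the reaction energies. In rising order of the reaction energy in electronic energy between the separate, relaxed molecules of the two sides at ωB97M-V/def2-TZVP//B3LYP-D3(BJ)/def2-SVP in the gas phase: the difluoromethyl member, -32.9 kcal/mol; the 1,3-dioxolan-2-yl member, -31.7 kcal/mol; the dimethoxymethyl member, -30.5 kcal/mol; the oxazol-2-yl member, -27.6 kcal/mol, and the acetoxymethyl member, -27.2 kcal/mol, about the same. Does the reaction energy go along with the barrier here?

Among the five members, in every pair that differs in both, the lower barrier in electronic energy above the separated molecules at ωB97M-V/def2-TZVP//B3LYP-D3(BJ)/def2-SVP in the gas phase goes with the lower reaction energy between the separate, relaxed molecules of the two sides; in one further pair the barrier differs though the reaction energy does not.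

The bonds at the transition state come up now. By bond order is meant the Wiberg bond order in the IAO basis, at B3LYP-D3(BJ)/def2-SVP. The transition state is central in all five members. How far apart are C2 and O8 at that point? In rising order of the length of C2-O8 at the transition state: the oxazol-2-yl member, 1.96 Å; the dimethoxymethyl member, 2.05 Å, and the acetoxymethyl member, 2.06 Å, about the same; the 1,3-dioxolan-2-yl member, 2.12 Å, and the difluoromethyl member, 2.12 Å, about the same. Does that distance go along with the barrier?

Among the five members, in seven of the eight pairs that differ in both, the lower barrier in electronic energy above the separated molecules at ωB97M-V/def2-TZVP//B3LYP-D3(BJ)/def2-SVP in the gas phase goes with the longer C2-O8 distance at the transition state, in the other one with the shorter; in one further pair the barrier differs though that distance does not.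

Now the share of the change in bond order at C2-O8. In rising order of the share of its change in bond order that C2-O8 has made at the transition state: the 1,3-dioxolan-2-yl member, 32%, and the difluoromethyl member, 32%, and the acetoxymethyl member, 35%, and the dimethoxymethyl member, 35%, about the same; the oxazol-2-yl member, 42%. On how evenly the two bonds change, the calculation gives a synchronicity of 0.97 at the transition state of the oxazol-2-yl member, beside a synchronicity of 0.78 at the transition state of the 1,3-dioxolan-2-yl member. At the carbon end, C9-C1 has made 49% of its change in bond order at the transition state of the difluoromethyl member, and C9-C1 is further along than C2-O8 at the transition state of the difluoromethyl member. The same pair of bonds in another member gives this: C9-C1 has made 50% of its change in bond order at the transition state of the 1,3-dioxolan-2-yl member, and at the transition state of the 1,3-dioxolan-2-yl member, C9-C1 is further along than C2-O8.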